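I start where the forecaster started. The forecaster thought of a shift of the isopropenyl group from carbon to the neighbouring nitrogen. I check that against the drawing. The reactant is `C=[C:8]([C:3](=C)C)[NH:5]CN`. C8 carries a terminal methylene by a double bond, the isopropenyl group through C3, and the amino nitrogen N5. The product is `C=[C-:8][N@@H+:5](CN)[C:3](=C)C`. Two bonds change. N5-C3 forms. C8-C3 breaks. No proton moves. N5 is drawn with a positive formal charge and C8 with a negative one, side by side. C3, C8 and N5 make a ring of three atoms at the transition state.

Now the forecaster's reasoning, step by step. The forecaster pictured C3 bridging C8 and N5 on the way over. It reasoned that the lone pair on nitrogen would be the only real push toward C3. It reasoned that nitrogen would pay with a positive charge, and that C8 would collect negative charge which the terminal methylene could hardly spread. With nothing around to steady the two charges, the product was expected to lie high above the reactant. The forecaster inferred that the transition state should look like that product. The new bond to nitrogen should then already be rather short, and the old carbon-carbon bond should be stretched a long way. The forecaster thought the substituents on C3 would help the migrating carbon somewhat, but that this would leave the climb out of reach.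

I move on to the calculation, geometry before energy. At the saddle point the calculation gives 1.52 Å for N5-C3 and 1.77 Å for C8-C3 at the transition state. For reference, the old bond starts with a C8-C3 distance of 1.49 Å at the reactant end of the path, and the new bond ends with an N5-C3 distance of 1.47 Å at the product end of the path.

How far has each bond changed? One convention is needed here: charges are IAO charges and bond orders are Wiberg bond orders in the IAO basis, at B3LYP-D3(BJ)/def2-SVP. In the calculation, N5-C3 has covered 84% of the way to its product bond order at the transition state, and C8-C3 has covered 47% of the way to its product bond order. As for the sequence, along the path N5-C3 changes before C8-C3. Where does the charge sit? The calculation puts C8 with a charge of -0.15 e at the transition state and N5 with a charge of -0.13 e.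

Now I need the energy. One more convention: energies are given in electronic energy at ωB97M-V/def2-TZVP//B3LYP-D3(BJ)/def2-SVP in the gas phase, unless something else is named, and a barrier is counted from the minimum at the reactant end of the path. The calculation gives a barrier of 94.8 kcal/mol in electronic energy above the minimum at the reactant end of the path at ωB97M-V/def2-TZVP//B3LYP-D3(BJ)/def2-SVP in the gas phase. For the whole step it gives a reaction energy of 64.9 kcal/mol in electronic energy between the minima at the two ends of the path at ωB97M-V/def2-TZVP//B3LYP-D3(BJ)/def2-SVP in the gas phase.

I go through the items one at a time. On the place of the saddle point along the path: the blind forecast that the transition state would be late holds: the saddle point is late. On the forming bond: the blind forecast of 1.90 Å for N5-C3 at the transition state came out 0.38 Å too long. On the breaking bond: the forecast of 2.15 Å for C8-C3 came out 0.38 Å too long. On the height of the climb: the blind forecast of 66.0 kcal/mol for the barrier in electronic energy above the minimum at the reactant end of the path at ωB97M-V/def2-TZVP//B3LYP-D3(BJ)/def2-SVP in the gas phase came out 28.8 kcal/mol too low.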